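`CC(=O)[C:5](C)=[N+:6]=[N-:7].COC(=O)C[C:1]#[CH:2]`

C5-C1 and N7-C2 have to be made in `CC(=O)[C:5](C)=[N+:6]=[N-:7].COC(=O)C[C:1]#[CH:2]>>COC(=O)C[C:1]1=[CH:2][N:7]=[N:6][C@:5]1(C)C(C)=O`.

The step drawn here, read from left to right, is a 1,3-dipolar cycloaddition of a diazo compound to an alkyne.

What are the two molecules on the left? `CC(=O)[C:5](C)=[N+:6]=[N-:7]` is a diazo ketone: C5 carries a methyl group and an acetyl group and is joined to N6, which bears the positive formal charge, while the terminal N7 bears the negative one. `COC(=O)C[C:1]#[CH:2]` is a methyl ester with a terminal alkyne: C2 carries one hydrogen, and C1 carries the methylene group that links the triple bond to the ester group.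

What stands on the right? `COC(=O)C[C:1]1=[CH:2][N:7]=[N:6][C@:5]1(C)C(C)=O` is one molecule with a five-membered ring, made up of C1, C2, N7, N6 and C5. It has no formal charges, and its two nitrogens are joined by a double bond.

Which bonds are lost? No bond breaks as drawn. C5-N6 drops to a single bond, and C1-C2, triple in the alkyne, is a double bond in the ring.

What sits at the reacting atoms now? C5 bears four single bonds, to its methyl group, its acetyl group, N6 and C1, and is drawn with one definite configuration. The substituted alkyne carbon C1 is bonded to C5, and the hydrogen-bearing C2 is bonded to N7.

The comparison is of electronic energies in the gas phase; only the level of the energy changes: the geometries are those of B3LYP-D3(BJ)/def2-SVP; a reaction energy is the difference between the separate, relaxed molecules of the two sides.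

At M06-2X/def2-TZVP this step's reaction energy is -47.0 kcal/mol; at ωB97M-V/def2-TZVP it is -52.7 kcal/mol, a shift of -5.7 kcal/mol.

Within the class, over 479 counted steps, the shift has its median at -5.3 kcal/mol; -6.2 kcal/mol to -4.4 kcal/mol holds eight of ten; among those counted, this step lies inside that span.

Given a further step of the class, the class's rule gives its reaction energy at ωB97M-V/def2-TZVP as the one at M06-2X/def2-TZVP less 5.3 kcal/mol, usually to within 0.9 kcal/mol (how far the span above reaches from its median); that margin is on the change of level alone.

This step by the rule: -47.0 kcal/mol less 5.3 kcal/mol comes to -52.3 kcal/mol, where ωB97M-V/def2-TZVP gives -52.7 kcal/mol, a gap of 0.4 kcal/mol, inside the margin.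

How often such an estimate holds was counted on some computed cases of the class; for further cases it may hold less often.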